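On the board we have the ketene `O=[C:4]=[C:6](F)F` and the alkyne `CCC(C)(C)[C:8]#[CH:3]`, and the bonds we care about run between C4 and C6 on one side and C3 and C8 on the other. C4 carries the oxygen and C6 carries both fluorines, while C3 carries the hydrogen and C8 the branched alkyl group. Two new carbon-carbon bonds have to form, and they close a four-membered ring with a carbonyl group in it. C6-C4 drops to a single bond, and the C3-C8 triple bond ends up as the double bond of the ring. No pair of atoms comes apart entirely.

We can pair the ends in two ways, and the drawing alone leaves both open. In one pairing C4-C3 forms and C6-C8 forms, giving the unsubstituted carbon to carbonyl carbon path: `O=[C:4]=[C:6](F)F.CCC(C)(C)[C:8]#[CH:3]>>CCC(C)(C)[C:8]1=[CH:3][C:4](=O)[C:6]1(F)F`. In the other pairing C4-C8 forms and C6-C3 forms, giving the substituted carbon to carbonyl carbon path: `O=[C:4]=[C:6](F)F.CCC(C)(C)[C:8]#[CH:3]>>CCC(C)(C)[C:8]1=[CH:3][C:6](F)(F)[C:4]1=O`.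

Let us write up what is open. How far has each new bond come at each transition state? How high is each barrier above the separated molecules? Which pairing comes with the smaller barrier? And how does charge lie on the reacting carbons in each case?

Before we read any of this, we fix one convention: the charges are IAO charges and the bond orders are of Wiberg's kind, in the IAO basis, at B3LYP-D3(BJ)/def2-SVP. We take the unsubstituted carbon to carbonyl carbon path now, where C3 with its hydrogen meets C4, and C8 with its alkyl group meets C6. The saddle point of this path shows lengths of 2.85 Å for C6-C8 and 1.99 Å for C4-C3 at the transition state of the unsubstituted carbon to carbonyl carbon path. Which of the two bonds has come further? At the transition state of the unsubstituted carbon to carbonyl carbon path, C6-C8 is less advanced than C4-C3.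

Now we turn to the substituted carbon to carbonyl carbon path, where C8 meets C4 and C3 meets C6. Its saddle point shows lengths of 2.71 Å for C6-C3 and 1.94 Å for C4-C8 at the transition state of the substituted carbon to carbonyl carbon path. We ask the same question here. At the transition state of the substituted carbon to carbonyl carbon path, C6-C3 is less advanced than C4-C8.

Both saddle points are on the board, and we can turn to energies. What follows is electronic energy at ωB97M-V/def2-TZVP on geometries from B3LYP-D3(BJ)/def2-SVP in the gas phase, with each barrier counted from the separated molecules, wherever nothing else is named. Setting the two paths side by side, from the substituted carbon to carbonyl carbon path to the unsubstituted carbon to carbonyl carbon path the barrier in electronic energy above the separated molecules at ωB97M-V/def2-TZVP//B3LYP-D3(BJ)/def2-SVP in the gas phase goes down by 1.2 kcal/mol, from 5.8 kcal/mol to 4.6 kcal/mol. We write the verdict under the two drawings: the unsubstituted carbon to carbonyl carbon path is favoured over the substituted carbon to carbonyl carbon path, of the paths computed.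

What sets the two transition states apart? We begin with where they stand on their paths: the transition state is early in both paths. Then we look at the carbonyl carbon: the charge on C4 at the transition state of the substituted carbon to carbonyl carbon path, 0.26 e, and that at the transition state of the unsubstituted carbon to carbonyl carbon path, 0.27 e, are about the same. On the alkyne carbon that meets C4, the calculation places -0.20 e on C3 at the transition state of the unsubstituted carbon to carbonyl carbon path and 0.04 e on C8 at the transition state of the substituted carbon to carbonyl carbon path.

And the two products? The reaction energy in electronic energy between the separate, relaxed molecules of the two sides at ωB97M-V/def2-TZVP//B3LYP-D3(BJ)/def2-SVP in the gas phase on the substituted carbon to carbonyl carbon path, -74.7 kcal/mol, and that on the unsubstituted carbon to carbonyl carbon path, -75.1 kcal/mol, are about the same.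

We close the board with the barriers on the geometries themselves: the barrier in electronic energy above the separated molecules at B3LYP-D3(BJ)/def2-SVP in the gas phase on the substituted carbon to carbonyl carbon path, 1.3 kcal/mol, is higher than that on the unsubstituted carbon to carbonyl carbon path, -1.0 kcal/mol.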